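`Fc1cccc([C@@H:7]2[CH:2]=[C:6](C(F)(F)F)[O:8]2)c1>>Fc1cccc(/[CH:7]=[CH:2]/[C:6](C(F)(F)F)=[O:8])c1`

`FC(F)(F)[C:6]1=[CH:2][C@@H:7](C2CC2)[O:8]1>>FC(F)(F)[C:6](/[CH:2]=[CH:7]/C1CC1)=[O:8]`

As drawn, from left to right, either reaction is a four-electron ring opening of a 2H-oxete.

Single change between the two structures: the group on C7. The 3-fluorophenyl member has a benzene ring there, with its fluorine meta to the point of attachment. The cyclopropyl member has a three-membered carbon ring there, attached through one ring carbon. Everything else in the two drawings is identical.

Each reactant is a four-membered ring of three carbons and one oxygen, with one carbon-carbon double bond in the ring. Going round it by label: O8 is bonded to C6 and C7. C6 carries the trifluoromethyl group and is double-bonded to C2. C2 carries one hydrogen and is single-bonded to C7. C7 carries one hydrogen and the varied group, and it is drawn as a stereocentre.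

Same bond changes in both members. O8-C7 breaks, and that opens the ring. No bond forms as drawn. O8-C6 rises to a double bond, C2-C7 rises to a double bond, and C6-C2 drops to a single bond.

Position of the varied group: directly on C7, a reacting atom and one end of the breaking bond O8-C7.

Products: open-chain trifluoromethyl ketones, with the atoms in a row as O8, C6, C2, C7. C6 is the carbonyl carbon, and C6 and the varied group stand trans across C2-C7. The stereocentre at C7 is gone.

Each structure is the one optimised at B3LYP-D3(BJ)/def2-SVP, whatever the level of its energy; either member's barrier starts from the reactant at its lowest located minimum; a gap is called only where it is larger than 1.0 kcal/mol; the kind of energy and the medium stay the same throughout: electronic energy, in the gas phase.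

At B3LYP/def2-SVP, the 3-fluorophenyl member has a barrier of 15.8 kcal/mol and the cyclopropyl member one of 17.9 kcal/mol; the gap is 2.1 kcal/mol, and the lower barrier is the 3-fluorophenyl member's.

The 3-fluorophenyl member comes to a barrier of 15.8 kcal/mol at B3LYP-D3(BJ)/def2-SVP, the cyclopropyl member to one of 17.5 kcal/mol; the gap is 1.7 kcal/mol, and the lower barrier is the 3-fluorophenyl member's.

From B3LYP/def2-SVP to B3LYP-D3(BJ)/def2-SVP the 3-fluorophenyl member's barrier moves by 0.0 kcal/mol and the cyclopropyl member's by -0.4 kcal/mol; the gap, the cyclopropyl member's barrier less the 3-fluorophenyl member's, goes from +2.1 kcal/mol to +1.7 kcal/mol: a move of 0.4 kcal/mol.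

With 368 pairs of 264 reactions of this class counted, the sizes of the moves have these medians: 0.5 kcal/mol for a barrier, 0.2 kcal/mol for a gap; for eight of ten gaps the move is 0.4 kcal/mol or less; where the gap is called at B3LYP/def2-SVP, in 294 pairs, the order holds at B3LYP-D3(BJ)/def2-SVP in 290, turns in none and is too close to call in 4; this pair is one of those counted.

When a further pair of the class is taken up, the gap at B3LYP/def2-SVP carries over to B3LYP-D3(BJ)/def2-SVP as it is, within 0.4 kcal/mol in eight cases of ten; the barriers themselves move at least twice as far: 0.5 kcal/mol in the median against 0.2 kcal/mol; what is counted is how the change of level carries through a pair, not the error of either level.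

With 0.4 kcal/mol, the move of this pair's gap lies within the 0.4 kcal/mol that eight of ten keep; and the order stands: the lower barrier is the 3-fluorophenyl member's at B3LYP/def2-SVP and at B3LYP-D3(BJ)/def2-SVP.

How often such an estimate holds was counted on some computed cases of the class; for further cases it may hold less often.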